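`Fc1ccccc1[C:8]#[N+:9][S-:4].C[CH:5]=[CH2:7]`

Student: What does putting an oxazol-2-yl group in place of the methyl group on the alkene do to this ring closure?

Tutor: Start with what stays the same. Both reactions begin from `Fc1ccccc1[C:8]#[N+:9][S-:4]`, in which the fluorophenyl ring stands on C8 and the chain runs from C8 through N9 to S4. Both alkenes have a methylene end, C7, and an inner carbon, C5. In both reactions C8-C7 forms, S4-C5 forms, C8-N9 drops to a double bond, and C7-C5 drops to a single bond. Each product is a five-membered ring holding sulfur, nitrogen and three carbons.

One thing differs: the group on C5, which is methyl in `[CH2:7]=[CH:5]C` and oxazol-2-yl in `[CH2:7]=[CH:5]c1ncco1`. The varied group stands directly on C5, an atom that takes on a new bond. Does the barrier change, and in which direction? Which distances at the transition state differ between the two members? Where does each step end?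

Energies come next. Throughout, the level is ωB97M-V/def2-TZVP//B3LYP-D3(BJ)/def2-SVP in the gas phase and the energies are given in electronic energy, unless something else is named; a barrier is counted from the separated molecules. In the calculation, from the methyl member to the oxazol-2-yl member the barrier in electronic energy above the separated molecules at ωB97M-V/def2-TZVP//B3LYP-D3(BJ)/def2-SVP in the gas phase goes down by 2.5 kcal/mol, from 9.6 kcal/mol to 7.1 kcal/mol.

Now the two transition states. For what comes here, by bond order is meant the Wiberg bond order in the IAO basis, at B3LYP-D3(BJ)/def2-SVP. Where on the path do they lie? The transition state is early in both members.

The group stands on C5. The bond to ask about next is S4-C5. How long is it in each structure? In the optimised structures, S4-C5 at the transition state of the methyl member, 2.78 Å, is shorter than that bond at the transition state of the oxazol-2-yl member, 2.86 Å. Then comes the other new bond, C8-C7, and how far each new bond has changed in bond order. The two members are about the same in the C8-C7 distance, the share of its change in bond order that C8-C7 has made and the share of its change in bond order that S4-C5 has made, all at the transition state. Side by side, the computed structures have 2.24 Å for C8-C7 and 2.78 Å for S4-C5 at the transition state of the methyl member, and 2.21 Å for C8-C7 and 2.86 Å for S4-C5 at the transition state of the oxazol-2-yl member.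

Each step ends at its ring product. For these two products, the calculation has it that the reaction energy in electronic energy between the separate, relaxed molecules of the two sides at ωB97M-V/def2-TZVP//B3LYP-D3(BJ)/def2-SVP in the gas phase for the oxazol-2-yl member, -51.1 kcal/mol, is higher than that for the methyl member, -53.3 kcal/mol. A second pair of barriers comes from the method that gave the geometries: here, the barrier in electronic energy above the separated molecules at B3LYP-D3(BJ)/def2-SVP in the gas phase for the methyl member, 5.4 kcal/mol, is higher than that for the oxazol-2-yl member, 2.4 kcal/mol.

And how does the barrier go with the S4-C5 distance at the transition state?

In this pair the lower barrier in electronic energy above the separated molecules at ωB97M-V/def2-TZVP//B3LYP-D3(BJ)/def2-SVP in the gas phase goes with the longer S4-C5 distance at the transition state.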